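In `C[CH:8]([N:4]=O)[CH:7](N)[OH:3]` two neighbouring carbon atoms carry everything that matters. C7 bears the hydroxyl group with O3 and, beside it, an amino group. C8 bears the nitroso group, attached through N4, and a methyl group. The products are `C/[CH:8]=[CH:7]\N` and `O=[N:4][OH:3]`. Reading one side against the other, C7-O3 breaks, C8-N4 breaks, and O3-N4 forms, while C7-C8 rises to a double bond. The hydroxyl group keeps its hydrogen throughout. At the transition state the reacting atoms O3, C7, C8 and N4 make up a ring of four atoms.

What would one expect from these structures alone? The forecaster reasoned that a ring of only four reacting atoms allows poor orbital overlap, so that the barrier should be high. It thought that the amino group on C7 could support a developing positive charge there, so that the carbon-oxygen bond would stretch ahead of the others. The forecaster pictured the departing oxygen then being captured by the nitroso nitrogen next door, so that C7-O3 would change before O3-N4. The forecaster concluded that the path would pass its single saddle in two stages, with carbon-oxygen cleavage in one and oxygen-nitrogen bonding plus carbon-nitrogen cleavage in the other. It expected the transition state near the middle of the path, since the amino group should make the cation-like region accessible. The same group, together with the readiness of the nitroso group to take up oxygen, was thought to temper the barrier.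

Two conventions are needed to follow the computed path. On the energies, barriers are counted from the minimum at the reactant end of the path; unless something else is named they are given in electronic energy, in the gas phase, at B3LYP-D3(BJ)/def2-SVP. On the bonds, by bond order is meant the Wiberg bond order in the IAO basis.

The place to look on the way up is the pair of breaking bonds and the contact between oxygen and nitrogen across the ring: 26% into the stretch of the path in which the bonds change, the electronic energy at B3LYP-D3(BJ)/def2-SVP in the gas phase stands at 35.7 kcal/mol above the minimum at the reactant end of the path; O3-N4 is 2.08 Å long (bond order 0.22), C8-N4 is 1.82 Å long (0.73), C7-O3 is 1.77 Å long (0.65).

Where does the saddle point lie? The transition state comes at 47% of the stretch of the path in which the bonds change. Regarding its position, the blind forecast that the transition state would be central holds: judged by how far the bond changes have come, the transition state is central. For the two breaking bonds the calculation makes one statement there: C7-O3 is further along than C8-N4 at the transition state.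

How high is the saddle? The path's own level yields a 46.5 kcal/mol barrier in electronic energy above the minimum at the reactant end of the path at B3LYP-D3(BJ)/def2-SVP in the gas phase, and single-point energies on the same geometries give a 56.3 kcal/mol barrier in electronic energy above the minimum at the reactant end of the path at ωB97M-V/def2-TZVP//B3LYP-D3(BJ)/def2-SVP in the gas phase. The blind forecast of 38.0 kcal/mol for the barrier in electronic energy above the minimum at the reactant end of the path at B3LYP-D3(BJ)/def2-SVP in the gas phase came out 8.5 kcal/mol too low.

Do the bonds change one after the other? Each has its own midpoint: C7-O3 reaches half of its change at 36% of the stretch of the path in which the bonds change, C8-N4 reaches half of its change at 47% of that stretch, and O3-N4 reaches half of its change at 54% of that stretch. As to the sequence of oxygen departure and oxygen capture, the blind forecast that C7-O3 would change before O3-N4 along the path has the numbers leaning in its favour: they put C7-O3 ahead, though not by enough on every measure for a firm call. On the profile as a whole, the forecast that the path would run in two stages does not hold: the path runs in one stage.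

What remains is the product end, where the question is whether nitrous acid and the enamine stand as separate molecules: 100% into the stretch of the path in which the bonds change, the electronic energy at B3LYP-D3(BJ)/def2-SVP in the gas phase stands at 25.4 kcal/mol above the minimum at the reactant end of the path; O3-N4 is 1.48 Å long (bond order 0.95), C8-N4 is 2.58 Å long (0.07), C7-O3 is 2.70 Å long (0.00).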